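`CO[C:6]1=[C:8](C(F)(F)F)[CH2:1][N:7]=[N:9][CH2:2]1`

What sits on the reacting atoms? C1 and C2 are methylene carbons, and each is bound to one nitrogen: C1 to N7, C2 to N9. Next to C1 stands C8, which bears the trifluoromethyl group. Next to C2 stands C6, which bears the methoxy group. C6 and C8 share a double bond, and N7 and N9 share another. Counting round `COC1=C(C(F)(F)F)CN=NC1`, I get a six-membered ring.

I write the step out: `CO[C:6]1=[C:8](C(F)(F)F)[CH2:1][N:7]=[N:9][CH2:2]1>>CO[C:6]([C:8](C(F)(F)F)=[CH2:1])=[CH2:2].[N:7]#[N:9]`.

As drawn, from left to right, this step is a retro-Diels-Alder loss of dinitrogen from a 3,6-dihydropyridazine to a diene.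

C1-N7 and C2-N9 break. C1-C8 rises to a double bond, and C6-C2 rises to a double bond. C8-C6 drops to a single bond. N9-N7 rises to a triple bond, and dinitrogen leaves.

How high is the saddle point of this step? How does that height move when I change the kind of energy, and when I change the level? And where does the path end?

I fix my convention now: barriers are counted from the reactant at its lowest located minimum; unless something else is named they are given in electronic energy, in the gas phase, at ωB97M-V/def2-TZVP//B3LYP-D3(BJ)/def2-SVP. For this loss of dinitrogen the calculation finds a barrier of 12.1 kcal/mol in electronic energy above the reactant at its lowest located minimum at ωB97M-V/def2-TZVP//B3LYP-D3(BJ)/def2-SVP in the gas phase.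

Next I add the zero-point motion. That brings me to a barrier of 10.0 kcal/mol in electronic energy with zero-point energy above the reactant at its lowest located minimum at ωB97M-V/def2-TZVP//B3LYP-D3(BJ)/def2-SVP in the gas phase.

Thermal terms come next. I note a barrier of 10.2 kcal/mol in enthalpy above the reactant at its lowest located minimum at ωB97M-V/def2-TZVP//B3LYP-D3(BJ)/def2-SVP in the gas phase.

On to the free energy. The free energy of activation is the difference in Gibbs free energy between the saddle point and the starting minimum, the quantity that enters the rate of a step. I write down a barrier of 9.9 kcal/mol in free energy (harmonic, 1 atm) above the reactant at its lowest located minimum at ωB97M-V/def2-TZVP//B3LYP-D3(BJ)/def2-SVP in the gas phase.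

Now I change the treatment of the low modes. I get a barrier of 9.8 kcal/mol in free energy (low modes after Grimme, 1 atm) above the reactant at its lowest located minimum at ωB97M-V/def2-TZVP//B3LYP-D3(BJ)/def2-SVP in the gas phase.

Last comes the standard state. The step stands at a barrier of 9.9 kcal/mol in free energy (harmonic, 1 M) above the reactant at its lowest located minimum at ωB97M-V/def2-TZVP//B3LYP-D3(BJ)/def2-SVP in the gas phase. Beside it I put a barrier of 9.8 kcal/mol in free energy (low modes after Grimme, 1 M) above the reactant at its lowest located minimum at ωB97M-V/def2-TZVP//B3LYP-D3(BJ)/def2-SVP in the gas phase.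

Now I keep the geometries and change the level. On the geometries optimised at B3LYP-D3(BJ)/def2-SVP, the saddle point's and those of the minima on both sides, the barrier in electronic energy above the reactant at its lowest located minimum in the gas phase comes to 10.4 kcal/mol at B3LYP-D3(BJ)/def2-SVP, 9.4 kcal/mol at B3LYP/6-31G(d), 9.7 kcal/mol at B3LYP-D3(BJ)/6-31G(d) and 12.1 kcal/mol at ωB97M-V/def2-TZVP.

Two shifts against the geometry's own level remain. In electronic energy in the gas phase, the change from B3LYP-D3(BJ)/def2-SVP to B3LYP/6-31G(d)//B3LYP-D3(BJ)/def2-SVP moves the barrier, counted from the reactant at its lowest located minimum, by 1.0 kcal/mol, which counts as about the same. In electronic energy in the gas phase, the change from B3LYP-D3(BJ)/def2-SVP to B3LYP-D3(BJ)/6-31G(d)//B3LYP-D3(BJ)/def2-SVP moves the barrier, counted from the reactant at its lowest located minimum, by 0.7 kcal/mol, which counts as about the same.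

Where does the step lead? The path ends at the diene `C=C(OC)C(=C)C(F)(F)F` and at `N#N`. For that end the calculation has a reaction energy of -35.4 kcal/mol in electronic energy between the minima at the two ends of the path at B3LYP-D3(BJ)/def2-SVP in the gas phase. I finish on a reaction energy of -40.7 kcal/mol in electronic energy between the minima at the two ends of the path at ωB97M-V/def2-TZVP//B3LYP-D3(BJ)/def2-SVP in the gas phase.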